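`c1cc([C:4](=[O:2])[CH2:8][B:5]2OCCCO2)co1`

I start with what is drawn. C4 is a ketone carbon, double-bonded to O2. On one side C4 carries a furan ring. On the other side it carries the methylene carbon C8. C8 in turn carries B5. B5 stands in a ring and is bonded to two ring oxygens. So the boron atom is two bonds away from C4 and three bonds away from O2.

Now I write the step down: `c1cc([C:4](=[O:2])[CH2:8][B:5]2OCCCO2)co1>>c1cc([C:4]([O:2][B:5]2OCCCO2)=[CH2:8])co1`

I read the right side atom by atom. C8 is now a methylene end, doubly bonded to C4. O2 links C4 to B5. B5 has three oxygens around it: its two ring oxygens and O2. C4 keeps the furan ring.

I list the bond changes. B5-O2 forms. B5-C8 breaks. C8-C4 rises to a double bond. C4-O2 drops to a single bond.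

The step drawn here, read from left to right, is a 1,3-shift of boron from carbon to oxygen in an alpha-boryl ketone.

Three questions are open for me. How high is the saddle point between these two ends? How far does that height move from one kind of energy to the next? Where does the step end?

I need a convention for the energies before I go on: unless the sentence names something else, read every energy as electronic energy at ωB97M-V/def2-TZVP on geometries from B3LYP-D3(BJ)/def2-SVP in the gas phase and every barrier as measured from the reactant at its lowest located minimum.

I take the bare number now. The calculation finds a 25.3 kcal/mol barrier above the reactant at its lowest located minimum, in electronic energy at ωB97M-V/def2-TZVP//B3LYP-D3(BJ)/def2-SVP in the gas phase.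

I go one kind of energy at a time from here. The same saddle point carries a 23.7 kcal/mol barrier above the reactant at its lowest located minimum, in electronic energy with zero-point energy at ωB97M-V/def2-TZVP//B3LYP-D3(BJ)/def2-SVP in the gas phase.

I move on to enthalpy. This step then has a 23.3 kcal/mol barrier above the reactant at its lowest located minimum, in enthalpy at ωB97M-V/def2-TZVP//B3LYP-D3(BJ)/def2-SVP in the gas phase.

The next barrier is the quantity that enters the rate constant of the step: the work it takes, at fixed temperature and pressure, to bring the reactant to the saddle point. With harmonic modes, the calculation has a 24.9 kcal/mol barrier above the reactant at its lowest located minimum, in free energy (harmonic, 1 atm) at ωB97M-V/def2-TZVP//B3LYP-D3(BJ)/def2-SVP in the gas phase.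

I change the treatment of the low modes now. The saddle point then comes out with a 24.4 kcal/mol barrier above the reactant at its lowest located minimum, in free energy (low modes after Grimme, 1 atm) at ωB97M-V/def2-TZVP//B3LYP-D3(BJ)/def2-SVP in the gas phase.

The standard state is the last change I make. For the harmonic modes, I write down a 24.9 kcal/mol barrier above the reactant at its lowest located minimum, in free energy (harmonic, 1 M) at ωB97M-V/def2-TZVP//B3LYP-D3(BJ)/def2-SVP in the gas phase. For the Grimme treatment, I write down a 24.4 kcal/mol barrier above the reactant at its lowest located minimum, in free energy (low modes after Grimme, 1 M) at ωB97M-V/def2-TZVP//B3LYP-D3(BJ)/def2-SVP in the gas phase.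

That leaves the last question, the end of the step.

The step ends with a reaction energy that comes to -9.4 kcal/mol between the minima at the two ends of the path, in electronic energy at ωB97M-V/def2-TZVP//B3LYP-D3(BJ)/def2-SVP in the gas phase.

The step also shows a reaction energy that comes to -10.7 kcal/mol between the minima at the two ends of the path, in electronic energy at B3LYP-D3(BJ)/def2-SVP in the gas phase.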